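The bonds to watch stand in `C[C@@H:8](c1ncco1)[OH:3].CC/[CH:5]=[N:6]/C>>C[C:8](c1ncco1)=[O:3].CC[CH2:5][NH:6]C`: H8-C8 and O3-H3 have to break, while H8-C5 and H3-N6 have to form. H8 leaves C8 for C5, and H3 leaves O3 for N6. In the drawn structures, C8-O3 rises to a double bond and C5-N6 drops to a single bond. As drawn, from left to right, this step is an uncatalysed transfer of two hydrogens from an alcohol to an imine.

How high is the pass between these two ends? One saddle point can carry several numbers, all of them correct, so which one is meant whenever somebody says "the barrier"? A convention has to come first: the level is ωB97M-V/def2-TZVP//B3LYP-D3(BJ)/def2-SVP in the gas phase, the energies are given in electronic energy and a barrier is counted from the separated molecules, unless something else is named. On that convention the calculation gives a barrier of 29.9 kcal/mol in electronic energy above the separated molecules at ωB97M-V/def2-TZVP//B3LYP-D3(BJ)/def2-SVP in the gas phase.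

What becomes of that figure once the vibrations count? With zero-point energy the saddle point stands at a barrier of 28.6 kcal/mol in electronic energy with zero-point energy above the separated molecules at ωB97M-V/def2-TZVP//B3LYP-D3(BJ)/def2-SVP in the gas phase. Enthalpy is the next kind to test, and here the calculation has a barrier of 28.1 kcal/mol in enthalpy above the separated molecules at ωB97M-V/def2-TZVP//B3LYP-D3(BJ)/def2-SVP in the gas phase.

And what of the free energy in its harmonic form? The computed value is a barrier of 41.2 kcal/mol in free energy (harmonic, 1 atm) above the separated molecules at ωB97M-V/def2-TZVP//B3LYP-D3(BJ)/def2-SVP in the gas phase. That form leaves open how soft vibrations are handled. The treatment of low modes after Grimme gives each vibration an entropy between that of a harmonic oscillator and that of a free rotor, the softer the vibration the closer to the rotor, while zero-point energy and enthalpy stay harmonic. Applied to this saddle point, it yields a barrier of 42.0 kcal/mol in free energy (low modes after Grimme, 1 atm) above the separated molecules at ωB97M-V/def2-TZVP//B3LYP-D3(BJ)/def2-SVP in the gas phase.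

The standard state is still open. The harmonic treatment, with the standard state changed, brings a barrier of 39.3 kcal/mol in free energy (harmonic, 1 M) above the separated molecules at ωB97M-V/def2-TZVP//B3LYP-D3(BJ)/def2-SVP in the gas phase. Its counterpart with the soft vibrations treated as above stands at a barrier of 40.1 kcal/mol in free energy (low modes after Grimme, 1 M) above the separated molecules at ωB97M-V/def2-TZVP//B3LYP-D3(BJ)/def2-SVP in the gas phase.

Does the method matter as well, with the structures left alone? With the saddle point and the minima on both sides kept as optimised at B3LYP-D3(BJ)/def2-SVP, the barrier in electronic energy above the separated molecules in the gas phase comes to 18.9 kcal/mol at B3LYP-D3(BJ)/def2-SVP, 22.9 kcal/mol at PBE0-D3(BJ)/def2-TZVP, 26.1 kcal/mol at ωB97X-D/6-311+G(d,p), 22.8 kcal/mol at ωB97X-D/def2-SVP and 29.9 kcal/mol at ωB97M-V/def2-TZVP.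

Last comes the surrounding medium: what does a continuum do to the barrier? For one solvent, going from the gas phase to a conductor-like polarizable continuum model of acetonitrile at B3LYP-D3(BJ)/def2-SVP, in electronic energy, moves the barrier, counted from the separated molecules, by 0.3 kcal/mol: the two values count as about the same. For the other solvent, going from the gas phase to a conductor-like polarizable continuum model of toluene at B3LYP-D3(BJ)/def2-SVP, in electronic energy, moves the barrier, counted from the separated molecules, by 0.0 kcal/mol: the two values count as about the same.

Where, then, does the step lead? The step shows a reaction energy of 1.2 kcal/mol in electronic energy between the minima at the two ends of the path at ωB97M-V/def2-TZVP//B3LYP-D3(BJ)/def2-SVP in the gas phase. The calculation finds a reaction energy of 0.6 kcal/mol in electronic energy between the minima at the two ends of the path at B3LYP-D3(BJ)/def2-SVP in the gas phase.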